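A forecaster working blind had the two structures, the bonds that change, the level, the medium and the question asked, and could see no number of the calculation. The step as drawn is `C[C@:6]1([CH:1]=O)[CH:8]=[CH:2][CH:7]=[C:9]1C(F)(F)F>>C[C:6]1=[C:9](C(F)(F)F)[CH:7]=[CH:2][C@@H:8]1[CH:1]=O`. The ring of the reactant has five carbon atoms. Going round it from C6, one meets C8, C2, C7 and C9, and the path closes again at C6. C6 is the saturated ring carbon: it bears a methyl group and the formyl carbon C1. C9 bears the trifluoromethyl group, and the two double bonds of the ring are drawn at C8-C2 and C7-C9. In the product the formyl group stands on C8, which also carries a hydrogen, and the methyl group stays on C6. The drawn changes can be read from the two structures. C1-C8 forms and C1-C6 breaks. C6-C9 and C2-C7 rise to double bonds, while C8-C2 and C7-C9 drop to single bonds. The stereocentre of the reactant lies at C6, and that of the product lies at C8.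

The step drawn here, read from left to right, is a [1,5]-sigmatropic shift of an acyl group around a cyclopentadiene ring.

The forecaster reasoned that the carbonyl pi system of the formyl group could overlap with the pentadienyl fragment of the ring in a bridged transition state. Such overlap should bring the barrier below the cost of a plain alkyl migration. The methyl group on C6 should ease the loosening of C1-C6 by stabilizing partial radical or positive character at C6. The forecaster inferred a value for the barrier from these two effects. For the shape of the saddle point, the forecaster expected a small overall energy change. The forecaster also reasoned that the migrating carbon would bridge two ring positions nearly equivalent at the saddle point. The transition state should therefore be central, with C1 roughly equidistant from C6 and C8. Both distances should be clearly stretched from those of ordinary bonds. The methyl group on C6 should leave the breaking bond marginally longer than the forming one.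

How far from its two ring partners does the migrating carbon stand at the saddle point? The bond that is to break sets the starting value: the calculation has a C1-C6 distance of 1.56 Å at the reactant end of the path. The optimised saddle point has a C1-C6 distance of 1.90 Å at the transition state, and the forecast of 2.20 Å for C1-C6 is 0.30 Å longer than the calculated value. The new bond ends at the other side of the path, with a C1-C8 distance of 1.54 Å at the product end of the path. The same saddle point shows a C1-C8 distance of 1.88 Å at the transition state. For this bond, the forecast of 2.15 Å for C1-C8 is 0.27 Å longer than the calculated value.

Distances alone leave open how much bonding remains, and the electronic structure speaks to that. By bond order is meant the Wiberg bond order in the IAO basis, by charge the IAO charge, at B3LYP-D3(BJ)/def2-SVP. The two bonds to the migrating carbon come to a C1-C6 bond order of 0.41 at the transition state and a C1-C8 bond order of 0.44. In the ring, the same structure has a C6-C9 bond order of 1.26 and a C2-C7 bond order of 1.44. Beside them stand a C8-C2 bond order of 1.31 and a C7-C9 bond order of 1.40. Expressed as progress, C1-C6 stands at 56% of its change in bond order, and C1-C8 stands at 45% of its change in bond order. On average the two forming and breaking bonds stand at 51% of their change in bond order. The blind forecast that the transition state would be central holds: the saddle point is central.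

The course of the path and its height are the remaining questions. The path runs in one stage. Unless something else is named, an energy here is an electronic energy at ωB97M-V/def2-TZVP on geometries from B3LYP-D3(BJ)/def2-SVP in the gas phase, and a barrier is counted from the minimum at the reactant end of the path. Two continuum treatments probe the surroundings of the molecule. Going from the gas phase to the SMD (solvation model based on density) continuum model of toluene at B3LYP-D3(BJ)/def2-SVP, in electronic energy, moves the barrier, counted from the reactant at its lowest located minimum, by 0.2 kcal/mol, which counts as about the same. In the polar counterpart, going from the gas phase to the SMD (solvation model based on density) continuum model of acetonitrile at B3LYP-D3(BJ)/def2-SVP, in electronic energy, moves the barrier, counted from the reactant at its lowest located minimum, by 0.5 kcal/mol, which counts as about the same. Several functionals then give the height of the climb itself. The barrier in electronic energy above the minimum at the reactant end of the path in the gas phase, always with the saddle point and the minima on both sides as optimised at B3LYP-D3(BJ)/def2-SVP, comes to 14.1 kcal/mol at B3LYP-D3(BJ)/def2-SVP, 12.6 kcal/mol at M06-2X/def2-TZVP, 11.9 kcal/mol at PBE0-D3(BJ)/def2-SVP, 15.1 kcal/mol at ωB97X-D/def2-SVP and 14.4 kcal/mol at ωB97M-V/def2-TZVP. Against the last of these figures, the blind forecast of 23.0 kcal/mol for the barrier in electronic energy above the minimum at the reactant end of the path at ωB97M-V/def2-TZVP//B3LYP-D3(BJ)/def2-SVP in the gas phase lies 8.6 kcal/mol over the calculated value.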